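`C=[C:9]([N:2]=[C:7]=O)[NH:5]C`

The bond to be made is N5-C7 and the bond to be broken is N5-C9, in the reaction `C=[C:9]([N:2]=[C:7]=O)[NH:5]C>>C=[C:9]=[N:2][C:7](=O)[NH:5]C`. The steps of one class all share one pattern of changing bonds between the same elements; in this step a carbon-nitrogen bond forms, a carbon-nitrogen bond breaks, a carbon-nitrogen single bond becomes a double bond and a carbon-nitrogen double bond becomes a single bond; the members are steps that start from one molecule, taken from a public data set and computed anew. Of a structure only the changing bonds, and which of them have an atom in common, decide on membership; 10 non-hydrogen atoms is the largest member's size. The reactant and the product are neutral, open-chain isomers. The reactant is centred on C9, which carries three groups: a terminal methylene group, attached by a carbon-carbon double bond; the isocyanate nitrogen N2, attached by a single bond; and the amino nitrogen N5, also attached by a single bond. N2 is joined to C7 by a double bond, and C7 has a second double bond to its oxygen, which completes the isocyanate group. N5 bears one hydrogen and a methyl group. The step is a shift of N5 from C9 to C7, the two carbons flanking N2. In the same step, N2-C7 drops to a single bond and C9-N2 rises to a double bond. At the saddle point, N5, C7, N2 and C9 form a ring of four atoms. New in the product is a ketenimine unit, in which C9 bears double bonds to the methylene carbon and to N2. Also new is a urea unit, in which the carbonyl carbon C7 bears N2 and N5. The geometries come from B3LYP-D3(BJ)/def2-SVP; the barriers, electronic energies in the gas phase, count from the minimum at the reactant end of the path. -2.7 kcal/mol: by so much this step's barrier moves from M06-2X/def2-TZVP, 45.2 kcal/mol, to ωB97M-V/def2-TZVP, 42.5 kcal/mol. The class's own record, 116 steps computed alike: a median move of -1.6 kcal/mol, eight of ten from -2.4 kcal/mol to -0.6 kcal/mol: this step lies under the lower end of that span. Take the barrier at M06-2X/def2-TZVP of a next step computed alike and add the median of its class; the barrier at ωB97M-V/def2-TZVP should lie within 1.0 kcal/mol of that: it held in eight of ten or more of these steps. 2.7 kcal/mol is this step's miss with nothing added, 1.1 kcal/mol its miss with the median added (45.2 kcal/mol gives 43.6 kcal/mol, against 42.5 kcal/mol at ωB97M-V/def2-TZVP); the second is outside the allowance. This step is one of the 116 steps counted.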